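Which bonds have to be made and which broken between the named atoms of `[CH3:8][OH:9].COC(=O)C[N:2]=[C:3](C)C>>[CH2:8]=[O:9].COC(=O)C[NH:2][CH:3](C)C`?

The step drawn here, read from left to right, is an uncatalysed transfer of two hydrogens from an alcohol to an imine.

H8-C3 and H9-N2 are the two bonds that form. H8-C8 and O9-H9 are the two that break. Two further bonds stay in place and change their order: C8-O9 and C3-N2. All of this touches six named atoms: C8, O9 and H8 and H9 on the left-hand molecule as drawn, and N2 and C3 on the other.

What gives up the two hydrogens? The alcohol `[CH3:8][OH:9]` is methanol. C8 carries three hydrogens, H8 among them, and O9. The oxygen O9 carries H9. The two hydrogens that travel therefore sit on neighbouring atoms, joined by C8-O9.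

What takes them up? The imine `COC(=O)C[N:2]=[C:3](C)C` has a double bond between N2 and C3. As drawn, neither of these two atoms carries a hydrogen. C3 carries two methyl groups. N2 carries a methylene group, and this methylene carries a methyl ester group, so the carbonyl carbon of the ester stands next to the methylene and one atom away from N2.

Where does each hydrogen go? H8 leaves C8 and ends on C3, so it crosses from carbon to carbon. H9 leaves O9 and ends on N2, so it crosses from oxygen to nitrogen. Between C8 and C3 no bond forms, and between O9 and N2 none does either: the two molecules exchange hydrogens alone.

What stands on the right? C8-O9 rises to a double bond, and the alcohol has become formaldehyde, `[CH2:8]=[O:9]`. C8 keeps its two unnamed hydrogens, and O9 now carries no hydrogen. C3-N2 drops to a single bond, and the imine has become the amine `COC(=O)C[NH:2][CH:3](C)C`. In this amine N2 carries the former H9, the methylene group and C3, while C3 carries the former H8 and the two methyl groups. The ester group and both methyl groups on C3 come through with their bonds as drawn.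

At B3LYP-D3(BJ)/def2-SVP in the gas phase: electronic energies, counted from the complex of the two partners; a bond's progress is the share made of its change in Wiberg bond order between the path's two ends. This step's barrier is 30.7 kcal/mol and its reaction energy +6.6 kcal/mol. The saddle point has H8-C3 at 1.55 Å (bond order 0.29), H9-N2 at 1.11 Å (bond order 0.66), H8-C8 at 1.25 Å (bond order 0.62) and O9-H9 at 1.47 Å (bond order 0.23).

At the saddle point the four forming and breaking bonds have come 52% of their way on the mean; its class, 76 steps computed alike, has a median of 52%, with eight of ten from 49% to 56%: this step lies inside that span. Up to a reaction energy of +3.8 kcal/mol, their median, these steps make up the less uphill half, with saddle points at a median of 50%; the other half at 54%: in this class the bonds have come less far at the saddle points of the less uphill steps; this step is of the more uphill half. Its class beside two others computed alike, in the order of their median reaction energies; each gives that median and the median of how far the bonds have come at the saddle points: 58 steps of the kind a 1,3-dipolar cycloaddition of an azomethine imine to an alkyne: -58.4 kcal/mol, 24%; 97 steps of the kind a ring closure of an N-acyl nitrile imine to a 1,3,4-oxadiazole: -31.8 kcal/mol, 16%; this step's own class, 76 steps: +3.8 kcal/mol, 52%. In this step's class the bonds have come within 4 points of the class's median in eight of ten or more of the steps: so much to allow for on a next step of the class; less far the less uphill that next step is. On the same geometries the more reliable ωB97M-V/def2-TZVP gives this step a barrier of 38.2 kcal/mol. At ωB97M-V/def2-TZVP the median reaction energy for the ring closure of an N-acyl nitrile imine to a 1,3,4-oxadiazole would be about -41 kcal/mol in place of -31.8 kcal/mol.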